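`C[Se@@:5](=[O:3])[CH2:2][CH2:7]c1ccc(Br)cc1`

On the left, selenium Se5 carries a methyl group, the oxygen O3 and the methylene carbon C2; bonded to C2 stands the methylene carbon C7, which bears the named hydrogen H7 and a benzene ring with bromine opposite the point of attachment. The step as drawn is `C[Se@@:5](=[O:3])[CH2:2][CH2:7]c1ccc(Br)cc1>>C[Se:5][OH:3].Brc1ccc([CH:7]=[CH2:2])cc1`. The step drawn here, read from left to right, is a selenoxide syn elimination.

The left side is the single molecule `C[Se@@:5](=[O:3])[CH2:2][CH2:7]c1ccc(Br)cc1`, and its selenium is drawn with a defined configuration. The right side has two molecules. In `C[Se:5][OH:3]`, Se5 has two neighbours, the methyl carbon and O3, and O3 bears the former H7 as a hydroxyl group. The other product, `[CH2:2]=[CH:7]c1ccc(Br)cc1`, is a vinyl-substituted bromobenzene, with C7 on the ring and C2 as the terminal methylene end. H7 passes from C7 to O3: H7-C7 breaks, and H7-O3 forms as a new bond. C2-Se5 breaks, which parts the carbon chain from selenium. C7-C2 rises to a double bond. The bond between selenium and oxygen is drawn double on the left and single on the right.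

The two levels differ in how the energy is computed, not in the structures: the geometries are those of B3LYP-D3(BJ)/def2-SVP; reaction energies are differences between the separate, relaxed molecules of the two sides; the comparison is of electronic energies in the gas phase. The reaction energy of this step is 0.8 kcal/mol at M06-2X/def2-TZVP, 1.9 kcal/mol at ωB97M-V/def2-TZVP, a shift of +1.1 kcal/mol. Over 99 counted steps of this class, the same change of level shifts the reaction energy by +1.0 kcal/mol in the median, by +0.6 kcal/mol to +1.4 kcal/mol in eight of ten; this step is among those counted and lies inside that span. On a further step of the class, its reaction energy at M06-2X/def2-TZVP plus 1.0 kcal/mol stands for the one at ωB97M-V/def2-TZVP; 0.4 kcal/mol is the margin, as far as that span reaches from the median; the margin tells how well the one level can stand in for the other in this class, not how accurate either is. This step by the rule: 0.8 kcal/mol plus 1.0 kcal/mol comes to 1.8 kcal/mol; the value computed at ωB97M-V/def2-TZVP is 1.9 kcal/mol, a gap of 0.1 kcal/mol, inside the margin.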